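Let us read the two molecules as they are drawn. The diene `F/[CH:4]=[CH:7]/[CH:3]=[CH2:8]` carries a fluorine on C4, at one end of its four-carbon chain; the other end, C8, is a plain methylene. The partner `COC(=O)[C:2](Cl)=[CH2:5]` has a chlorine and a methyl ester group on C2, while C5 is an unsubstituted methylene end.

What has to happen to reach `COC(=O)[C@@:2]1(Cl)[CH2:8][CH:3]=[CH:7][C@H:4](F)[CH2:5]1`? Two bonds form: C8-C2 is a new bond, and C4-C5 is a new bond. Inside the diene, C8-C3 drops to a single bond, C7-C4 drops to a single bond, and C3-C7 rises to a double bond. In the alkene, C2-C5 drops to a single bond. The product as drawn is a six-membered carbocycle in which C2 still bears chlorine and ester and C4 still bears fluorine. At the saddle point the reacting atoms form a ring of six atoms, the diene is s-cis, and the approach is the exo one.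

Now you want an energy, and an energy needs a convention: unless something else is named, an energy here is an electronic energy at B3LYP-D3(BJ)/def2-SVP in the gas phase, and a barrier is counted from the separated molecules. All structures, the saddle point and the minima on both sides, were optimised at that level; every other level named below only re-evaluates the energy on those structures.

How high is the climb at the geometry's own level? The calculation finds a barrier of 11.2 kcal/mol in electronic energy above the separated molecules at B3LYP-D3(BJ)/def2-SVP in the gas phase, and beside it stands a -48.2 kcal/mol reaction energy in electronic energy between the separate, relaxed molecules of the two sides at B3LYP-D3(BJ)/def2-SVP in the gas phase.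

What does the same treatment give once the dispersion term is left off? You get a barrier of 21.2 kcal/mol in electronic energy above the separated molecules at B3LYP/def2-SVP//B3LYP-D3(BJ)/def2-SVP in the gas phase. For the term itself, at B3LYP-D3(BJ)/def2-SVP, in electronic energy, the D3(BJ) dispersion term lowers the barrier, counted from the separated molecules, by 10.0 kcal/mol.

Which number appears with the next level? On the same geometries you obtain a barrier of 13.6 kcal/mol in electronic energy above the separated molecules at M06-2X/6-31G(d)//B3LYP-D3(BJ)/def2-SVP in the gas phase. As for the shift, set against B3LYP-D3(BJ)/def2-SVP, M06-2X/6-31G(d)//B3LYP-D3(BJ)/def2-SVP raises the barrier, counted from the separated molecules, by 2.4 kcal/mol, both in electronic energy in the gas phase.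

Then come the two levels with the triple-zeta basis. One of them has a barrier of 12.5 kcal/mol in electronic energy above the separated molecules at PBE0-D3(BJ)/def2-TZVP//B3LYP-D3(BJ)/def2-SVP in the gas phase, and set against B3LYP-D3(BJ)/def2-SVP, PBE0-D3(BJ)/def2-TZVP//B3LYP-D3(BJ)/def2-SVP raises the barrier, counted from the separated molecules, by 1.3 kcal/mol, both in electronic energy in the gas phase. The other comes out with a barrier of 19.5 kcal/mol in electronic energy above the separated molecules at ωB97X-D/def2-TZVP//B3LYP-D3(BJ)/def2-SVP in the gas phase. Against the starting level, set against B3LYP-D3(BJ)/def2-SVP, ωB97X-D/def2-TZVP//B3LYP-D3(BJ)/def2-SVP raises the barrier, counted from the separated molecules, by 8.3 kcal/mol, both in electronic energy in the gas phase.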